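Two new carbon-carbon bonds have to be made in `C/[N+:5]([CH2-:2])=[CH:6]/[C:1](C)=O.CS[C:8]#[CH:9]>>CS[C:8]1=[CH:9][C@@H:6]([C:1](C)=O)[N:5](C)[CH2:2]1`: C6-C9 and C2-C8. No bond is drawn as breaking. C9-C8 is a triple bond on the left and a double bond on the right.

The step drawn here, read from left to right, is a 1,3-dipolar cycloaddition of an azomethine ylide to an alkyne.

On the left stands the azomethine ylide `[CH2-:2]/[N+:5](C)=[CH:6]\[C:1](C)=O`. Its C2 is a methylene end with a formal negative charge, and it is joined to N5, which carries the formal positive charge and a methyl group. N5 is double-bonded to C6, and C6 holds a hydrogen and the acetyl group, joined through C1. The alkyne `[CH:9]#[C:8]SC` has a methylthio group on C8 and a hydrogen on C9. C2 has to reach C8, the carbon with the sulfur on it, and C6 has to reach C9, so both ends of the ylide take hold of the alkyne. The product `CS[C:8]1=[CH:9][C@@H:6]([C:1](C)=O)[N:5](C)[CH2:2]1` has a five-membered ring with one double bond in it. The carbon-nitrogen double bond of the ylide is a single bond in that ring. The sulfur group stays on C8, the acetyl group on C6 and the methyl group on N5.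

Three things matter to me when I read a path like this one: where its highest point lies, how high that point stands, and how far the new bonds have come there. For all that comes now, read every energy as electronic energy at B3LYP-D3(BJ)/def2-SVP in the gas phase unless the sentence names something else, and every barrier as measured from the complex of the two partners. Bond orders are Wiberg bond orders in the IAO basis.

Start with the atom pairs C6 and C9, C2 and C8: at 25% of the stretch of the path in which the bonds change the electronic energy at B3LYP-D3(BJ)/def2-SVP in the gas phase is 5.9 kcal/mol above the complex of the two partners, with C6-C9 at 2.50 Å (bond order 0.17), C2-C8 at 2.49 Å (0.17).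

Where does the transition state lie? The transition state is reached at 32% of the stretch of the path in which the bonds change.

How high does it stand? In the calculation the climb comes out as a barrier above the complex of the two partners, in electronic energy at B3LYP-D3(BJ)/def2-SVP in the gas phase that comes to 6.2 kcal/mol. Beside it stands a barrier above the complex of the two partners, in electronic energy at ωB97M-V/def2-TZVP//B3LYP-D3(BJ)/def2-SVP in the gas phase that comes to 7.7 kcal/mol.

Is this transition state early or late? Early or late is judged here by the bond orders: on average the two forming bonds have come 22% of their way at the transition state (early under 40%, late over 60%), which makes it early; the place on the way, in per cent of the stretch, is a second measure. Along the path the bonds change in one stage.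

The atoms to watch stay C6 and C9 on one side of the ring and C2 and C8 on the other. Back at C6-C9 and C2-C8, at 50% of the stretch of the path in which the bonds change the electronic energy at B3LYP-D3(BJ)/def2-SVP in the gas phase is 2.5 kcal/mol above the complex of the two partners, with C6-C9 at 2.24 Å (bond order 0.42), C2-C8 at 2.16 Å (0.47). The point at 50% of that stretch is not the path's end: its energy stands 62.3 kcal/mol above the minimum at the product end of the path. The path as a whole has a -59.8 kcal/mol reaction energy between the minima at the two ends of the path, in electronic energy at B3LYP-D3(BJ)/def2-SVP in the gas phase.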